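What would you think first, seeing these two molecules side by side? The forecaster thought of a cycloaddition in which the nitroso group adds across the conjugated diene. Let me put the structures in front of you before we go on with that reasoning. The whole change reads `CO[C:1]([CH:5]=[CH2:9])=[CH2:3].C[N:2]=[O:6]>>CO[C:1]1=[CH:5][CH2:9][N:2](C)[O:6][CH2:3]1`, and partner A is `[CH2:9]=[CH:5][C:1](=[CH2:3])OC`, which bears C1, C3, C5 and C9, and partner B is `C[N:2]=[O:6]`, which bears N2 and O6. In partner A the methoxy group sits on C1, and C1 carries the methylene end C3 on one side and the vinyl unit of C5 and C9 on the other. In partner B a methyl group hangs on N2. Two new bonds are needed: C9-N2 forms and C3-O6 forms. The product as drawn is a ring of six atoms.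

Now back to the forecaster. It reasoned that the nitrogen-oxygen double bond has a low-lying empty orbital and should make an eager partner for a diene. It thought that the methoxy group would push electron density into the diene and so ease the pairing. From this the forecaster expected a low barrier, below that of an ordinary all-carbon cycloaddition.

And the two new bonds, would they advance evenly? The forecaster thought they would do so unevenly. It reasoned that nitrogen should be the better end for bonding to carbon, so the bond at nitrogen was expected to be the shorter one at the transition state. The bond to the harder oxygen was expected to come later and to stay long. Where on the path would the transition state lie? The forecaster argued that a strongly exothermic reaction with a low barrier should have a transition state that looks like the reactants, with both new bonds still long.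

That is the reasoning from the structures alone. Let us turn to the calculation, and begin with geometry. The reacting atoms form a ring of six atoms at the saddle point, in the endo arrangement. How close has nitrogen come to its carbon? The optimised structure has a C9-N2 distance of 1.90 Å at the transition state, against a C9-N2 distance of 1.46 Å at the product end of the path. On this contact, the blind forecast of 2.05 Å for C9-N2 at the transition state came out 0.15 Å too long, which counts as a hit. And the oxygen end? There the same structure shows a C3-O6 distance of 2.66 Å, and the finished bond has a C3-O6 distance of 1.42 Å at the product end of the path. The blind forecast of 2.35 Å for C3-O6 at the transition state came out 0.31 Å too short.

Distances tell you where the atoms are; how much bonding is there between them? A word on terms before we answer: by bond order is meant the Wiberg bond order in the IAO basis, by charge the IAO charge, at B3LYP-D3(BJ)/def2-SVP. With that settled, C9-N2 stands at 47% of its change in bond order at the transition state, while C3-O6 stands at 14% of its change in bond order. You can also take the pair as one: on average the two forming bonds stand at 30% of their change in bond order. The course of the whole path is worth a line in your notes too: the path runs in two stages through a single transition state, with no minimum between them. As to the place of the saddle point on that path, the blind forecast that the transition state would be early holds: this is an early transition state.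

Which partner pays for reaching this geometry? Here we need energies, and you need their convention: barriers are counted from the separated molecules; unless something else is named they are given in enthalpy, in the gas phase, at ωB97M-V/def2-TZVP//B3LYP-D3(BJ)/def2-SVP. Splitting the climb into its parts, the 11.7 kcal/mol of electronic energy to distort partner A, the 2.1 kcal/mol of electronic energy to distort partner B and the electronic interaction energy of -8.1 kcal/mol between them add up to the barrier of 5.7 kcal/mol in electronic energy above the separated molecules at B3LYP-D3(BJ)/def2-SVP in the gas phase. What comes back once the ring is closed? The computed balance is a reaction energy of -30.9 kcal/mol in enthalpy between the separate, relaxed molecules of the two sides at ωB97M-V/def2-TZVP//B3LYP-D3(BJ)/def2-SVP in the gas phase. That leaves the height of the climb itself. For it the calculation finds a barrier of 16.3 kcal/mol in enthalpy above the separated molecules at ωB97M-V/def2-TZVP//B3LYP-D3(BJ)/def2-SVP in the gas phase. Set against this number, the blind forecast of 10.0 kcal/mol for the barrier in enthalpy above the separated molecules at ωB97M-V/def2-TZVP//B3LYP-D3(BJ)/def2-SVP in the gas phase came out 6.3 kcal/mol too low.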